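`C[C:3]1=[C:4](F)[CH2:1][N:8]=[N:6][CH2:7]1>>C[C:3]([C:4](F)=[CH2:1])=[CH2:7].[N:8]#[N:6]`

`CC(C)(C)[C:4]1=[C:3](C)[CH2:7][N:6]=[N:8][CH2:1]1>>CC(C)(C)[C:4]([C:3](C)=[CH2:7])=[CH2:1].[N:8]#[N:6]`

As drawn, from left to right, either reaction is a retro-Diels-Alder loss of dinitrogen from a 3,6-dihydropyridazine to a diene.

One position separates the two structures: C4 bears a fluorine atom in the fluoro member and a tert-butyl group in the tert-butyl member. Each reactant is a six-membered ring of four carbon atoms and two nitrogen atoms, running C1, C4, C3, C7, N6, N8 and back to C1. C3 and C4 share the carbon-carbon double bond of the ring, N6 and N8 share the nitrogen-nitrogen double bond, and C1 and C7 are methylene carbons, each bound to one nitrogen. C3 carries a methyl group in both members.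

In both reactions, C1-N8 and C7-N6 break, and no bond forms between atoms that were unbonded. As drawn, C4-C3 drops to a single bond, C1-C4 and C3-C7 rise to double bonds, and N6-N8 becomes the triple bond of dinitrogen. The varied group stands outside both breaking bonds, on a carbon directly bonded to C1, an atom that loses its bond to N8. The products are dinitrogen and an open-chain diene, with C4 and C3 as its inner carbons, each still bearing its substituent.

Both members' barriers are counted from the reactant at its lowest located minimum; both kinds of energy rest on the geometries computed at B3LYP-D3(BJ)/def2-SVP, and the harmonic frequencies are computed there too; the level and the medium stay the same throughout: B3LYP-D3(BJ)/def2-SVP, in the gas phase; gaps of 1.0 kcal/mol or less are left uncalled; the zero-point-corrected energy is the electronic energy plus the zero-point energy of the harmonic vibrations.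

The barriers in electronic energy are 10.7 kcal/mol for the fluoro member and 12.4 kcal/mol for the tert-butyl member; the gap is 1.7 kcal/mol, and the lower barrier is the fluoro member's.

The fluoro member's barrier stands at 8.7 kcal/mol and the tert-butyl member's at 10.6 kcal/mol in the zero-point-corrected energy, a gap of 1.9 kcal/mol with the fluoro member as the lower.

The fluoro member's barrier moves by -2.0 kcal/mol from electronic energy to the zero-point-corrected energy, the tert-butyl member's by -1.8 kcal/mol: the gap (the tert-butyl member's barrier less the fluoro member's) goes from +1.7 kcal/mol to +1.9 kcal/mol and so moves by 0.2 kcal/mol.

For the 315 pairs counted in this class, which 253 reactions make up, by size, the median move is 1.8 kcal/mol for a barrier and 0.1 kcal/mol for a gap, and eight gaps of ten move by 0.3 kcal/mol or less; counted over the 144 pairs whose gap is called in electronic energy: the same order in the zero-point-corrected energy in 131, the other order in none, too close to call in 13; this pair is among those counted.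

When a further pair of the class is taken up, the estimate of the gap in the zero-point-corrected energy is the gap in electronic energy, to within 0.3 kcal/mol in eight cases of ten; a single barrier is another matter: its median move, 1.8 kcal/mol, is at least twice the gap's, 0.1 kcal/mol; none of these numbers says how accurate the harmonic treatment is.

With 0.2 kcal/mol, the move of this pair's gap lies within the 0.3 kcal/mol that eight of ten keep; the order of the two holds, with the fluoro member the lower in electronic energy as in the zero-point-corrected energy.

How often such an estimate holds was counted on some computed cases of the class; for further cases it may hold less often.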